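Look at what sits on the reacting atoms in the reaction as drawn: `[CH:1]#[N+:7][NH-:5].c1csc([CH:3]=[O:9])c1>>c1csc([C@@H:3]2[NH:5][N:7]=[CH:1][O:9]2)c1`. As drawn, from left to right, this step is a 1,3-dipolar cycloaddition of a nitrile imine to a carbonyl group.

What does the nitrile imine carry? C1 bears one hydrogen, N5 bears one hydrogen, and N7 stands between them with no group of its own. The chain runs from C1 to N7 by a triple bond and from N7 to N5 by a single bond. Its formal charges are plus on N7 and minus on N5.

And the other molecule? It is an aldehyde on a thiophene ring. C3 is the formyl carbon: it bears one hydrogen and is joined to the ring carbon next to the sulfur. O9 is double-bonded to C3 and has no other partner.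

Which bonds have to change? Two bonds form, C1-O9 and N5-C3. The end carbon of the chain takes the carbonyl oxygen, and the negatively charged nitrogen takes the carbonyl carbon. C1-N7 drops to a double bond. O9-C3 drops to a single bond. N7-N5 is drawn as a single bond on both sides of the arrow. The bonds of the thiophene ring stand outside this list.

What is new in the product? A ring runs from C3 through N5, N7, C1 and O9 back to C3, and it carries no formal charge. C3 is now a stereocentre bearing the thiophene ring and its hydrogen between N5 and O9. N5 and C1 each keep their hydrogen.

B3LYP-D3(BJ)/def2-SVP, gas phase, for energies, geometries and harmonic frequencies alike; in this class two molecules meet at the saddle point, and both barriers count from the separated molecules. Zero-point energy is what a molecule's vibrations keep at absolute zero; a barrier takes in its change from starting point to saddle point. A correction of +1.5 kcal/mol leads from 6.2 kcal/mol in electronic energy to 7.7 kcal/mol with zero-point energy. 39 reactions of the class are counted: their median correction is +1.4 kcal/mol, and four of five run from +0.8 kcal/mol to +1.9 kcal/mol. Adding 1.4 kcal/mol to the electronic barrier of each of these reactions gave the one with zero-point energy to within 0.6 kcal/mol in at least four cases in five: the margin to keep. Here: 7.6 kcal/mol by the sum, 7.7 kcal/mol by the calculation: 0.1 kcal/mol apart, inside the margin.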